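`C[C:9](C[NH:5][C:6]#N)=[O:3]`

A ketone carbonyl carbon, C9, and a nitrogen bearing a cyano group, N5, stand on the same methylene group: `C[C:9](C[NH:5][C:6]#N)=[O:3]>>C[C:9]1([O:3][C:6]#N)C[NH:5]1`. Sorted by what happens to the bonds, this step stands with steps that start from one molecule, from two public data sets, recomputed at one level, in which likewise a carbon-nitrogen bond forms, a carbon-oxygen bond forms, a carbon-nitrogen bond breaks and a carbon-oxygen double bond becomes a single bond. The sorting looks at the changing bonds and at which of them share an atom, at nothing beyond in the molecule; the members hold up to 9 non-hydrogen atoms. Carbon C9 bears a methyl group, the methylene group and the double-bonded oxygen O3. Nitrogen N5 bears the methylene group, one hydrogen and the cyano group, whose carbon C6 is joined to N5 by a single bond and to the terminal nitrogen by a triple bond. The chain from O3 to C6 runs through C9, the methylene carbon and N5. Four bonds change in this step. N5-C9 forms, and C6-O3 forms. N5-C6 breaks, and C9-O3 drops to a single bond. At the saddle point the reacting atoms N5, C9, O3 and C6 form a ring of four atoms. The product holds a three-membered ring of C9, N5 and the methylene carbon. In it C9 now bears the methyl group and O3, O3 links C9 to the cyano carbon C6, and N5 bears one hydrogen beside its two ring bonds. Both barriers count from the minimum at the reactant end of the path, at B3LYP-D3(BJ)/def2-SVP in the gas phase, with geometries and harmonic frequencies of that level; in this class one molecule passes through the saddle point. To the electronic barrier is added the change in zero-point energy, the energy that a molecule's vibrations keep even at absolute zero. This step's barrier is 78.2 kcal/mol in electronic energy and 77.5 kcal/mol with zero-point energy: a correction of -0.7 kcal/mol. Four in five of 104 counted steps of the class show a correction from -3.2 kcal/mol to -0.8 kcal/mol, median -1.8 kcal/mol; this step's correction lies over that range. With only the electronic barrier of a further step in hand: take off 1.8 kcal/mol, keep 1.4 kcal/mol as margin; at least four of five counted steps lay inside. 78.2 kcal/mol less 1.8 kcal/mol leaves 76.4 kcal/mol; computed: 77.5 kcal/mol; the gap, 1.1 kcal/mol, lies inside the margin; the margin is the longer of that range's two sides from the median, so a step beyond the end nearer the median can still lie inside it.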